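Look at the two structures with no number in hand. The reactant is `[H]/N=C(\N)[C:7](=O)[NH:5]/[CH:4]=[CH:6]/C` and the product is `[H]/N=C(\N)[C:7](=O)[CH:6](C)/[CH:4]=[N:5]/[H]`. The forecaster thought at once of an acyl group walking along a short chain. You can read the bookkeeping straight off the drawing. The carbonyl carbon C7 starts on the nitrogen N5. In the product C7 sits on C6, the carbon that carries the methyl group. The bond N5-C7 breaks. The bond C7-C6 forms. The bond N5-C4 rises to a double bond. The bond C4-C6 drops to a single bond. The reacting atoms N5, C4, C6 and C7 make a ring of four atoms at the transition state.

How high a barrier would you put on that? The forecaster reasoned that a migration through so small a cyclic array should be awkward for the orbitals involved. It thought that the carbonyl group on C7 could help somewhat by offering an empty orbital to both ends at once. The forecaster assumed that the amidine group on C7 would stay a spectator. It reasoned that the stabilisation of the amide linkage would have to be given up, and that the conjugation of the enamine part would be dismantled. From all this the forecaster concluded that the barrier should be high.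

Where on the path would the saddle point lie? The forecaster judged that the reactant should be the better stabilised of the two ends, so the step was expected to cost energy. It inferred that the transition state should therefore be late.

And the two partial bonds? The forecaster pictured the migrating carbon roughly equidistant from its two termini, with both contacts expected to be long. Because it thought the transition state late, it expected C7-C6 to be slightly the shorter of the two.

Now to the calculation, geometry before energy. What does the forming bond look like at the top? The optimised saddle point has C7-C6 at 1.98 Å at the transition state, on its way to C7-C6 at 1.52 Å at the product end of the path. On that distance, the blind forecast of 1.98 Å for C7-C6 at the transition state was exactly right, which counts as a hit. Turn next to the bond that has to go. It starts with N5-C7 at 1.35 Å at the reactant end of the path, and the saddle point shows N5-C7 at 1.55 Å at the transition state. The forecast of 2.03 Å for N5-C7 was 0.48 Å too long.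

How far have the bonds come by then? You need a convention for that question: bond orders are Wiberg bond orders in the IAO basis and charges are IAO charges, at B3LYP-D3(BJ)/def2-SVP. The new contact carries a bond order of 0.48 for C7-C6 at the transition state, and the old one keeps a bond order of 0.80 for N5-C7. In terms of progress, C7-C6 has covered 49% of the way to its product bond order, and N5-C7 has covered 36% of the way to its product bond order. Across the pair, the two forming and breaking bonds have made 42% of their change in bond order on average. The other two members of the ring show a bond order of 1.60 for N5-C4 and a bond order of 1.22 for C4-C6. As for the course of events, along the path the bonds change in one stage. Regarding the place of the saddle point on the path, the blind forecast that the transition state would be late does not hold: the saddle point is central.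

That leaves the energies, and here too you need a convention: unless something else is named, an energy here is an electronic energy at ωB97M-V/def2-TZVP on geometries from B3LYP-D3(BJ)/def2-SVP in the gas phase, and a barrier is counted from the minimum at the reactant end of the path. Between the two ends the calculation finds a 14.4 kcal/mol reaction energy in electronic energy between the minima at the two ends of the path at ωB97M-V/def2-TZVP//B3LYP-D3(BJ)/def2-SVP in the gas phase. How high is the climb? Two other functionals may speak ahead of the reference one. One of them yields a barrier in electronic energy above the minimum at the reactant end of the path at B3LYP-D3(BJ)/def2-SVP in the gas phase that comes to 66.7 kcal/mol. Another yields a barrier in electronic energy above the minimum at the reactant end of the path at M06-2X/def2-TZVP//B3LYP-D3(BJ)/def2-SVP in the gas phase that comes to 65.9 kcal/mol. The reference treatment has a barrier in electronic energy above the minimum at the reactant end of the path at ωB97M-V/def2-TZVP//B3LYP-D3(BJ)/def2-SVP in the gas phase that comes to 64.0 kcal/mol. For this height, the blind forecast of 48.0 kcal/mol for the barrier in electronic energy above the minimum at the reactant end of the path at ωB97M-V/def2-TZVP//B3LYP-D3(BJ)/def2-SVP in the gas phase was 16.0 kcal/mol too low.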